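`N#Cc1c[cH:10][cH:1][cH:9][c:6]1[O:4][CH2:8][CH:7]=[CH2:2]`

A: Start with the bonds. C9-C2 forms and O4-C8 breaks. The allyl group leaves the ether oxygen and ends on the ring carbon beside C6.

B: Show me both sides.

A: The reactant is `N#Cc1c[cH:10][cH:1][cH:9][c:6]1[O:4][CH2:8][CH:7]=[CH2:2]`, the product `N#CC1=C[CH:10]=[CH:1][C@@H:9]([CH2:2][CH:7]=[CH2:8])[C:6]1=[O:4]`. C6-O4 rises to a double bond, and C8-C7 rises to a double bond. C7-C2 drops to a single bond.

B: And the atoms at the saddle point?

A: Six of the eight labelled atoms form a ring there: C9, C6, O4, C8, C7 and C2. Its shape is a boat. C1 and C10 stay outside that ring, and a bond that changes lies outside it as well.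

B: C9 carries four substituents in the product, and the carbocycle is drawn there as a dienone. What does that cost, and how high is the saddle point above the ether?

A: A convention before any energy: unless something else is named, an energy here is an electronic energy at B3LYP-D3(BJ)/def2-SVP in the gas phase, and a barrier is counted from the reactant at its lowest located minimum. The saddle point and both minima were optimised at that level. The climb is a 37.3 kcal/mol barrier in electronic energy above the reactant at its lowest located minimum at B3LYP-D3(BJ)/def2-SVP in the gas phase. The product side shows a reaction energy of 12.6 kcal/mol in electronic energy between the separate, relaxed molecules of the two sides at B3LYP-D3(BJ)/def2-SVP in the gas phase.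

B: How does the number differ at other levels on these structures? Begin with the other basis set under the same name.

A: That single point yields a 35.1 kcal/mol barrier in electronic energy above the reactant at its lowest located minimum at B3LYP-D3(BJ)/def2-TZVP//B3LYP-D3(BJ)/def2-SVP in the gas phase. As a shift, set against B3LYP-D3(BJ)/def2-SVP, B3LYP-D3(BJ)/def2-TZVP//B3LYP-D3(BJ)/def2-SVP lowers the barrier, counted from the reactant at its lowest located minimum, by 2.1 kcal/mol, both in electronic energy in the gas phase.

B: Next name, please.

A: Here the calculation finds a 39.7 kcal/mol barrier in electronic energy above the reactant at its lowest located minimum at PBE0-D3(BJ)/def2-TZVP//B3LYP-D3(BJ)/def2-SVP in the gas phase. For this level, set against B3LYP-D3(BJ)/def2-SVP, PBE0-D3(BJ)/def2-TZVP//B3LYP-D3(BJ)/def2-SVP raises the barrier, counted from the reactant at its lowest located minimum, by 2.4 kcal/mol, both in electronic energy in the gas phase.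

B: Then the Minnesota entry.

A: It comes out as a 44.2 kcal/mol barrier in electronic energy above the reactant at its lowest located minimum at M06-2X/6-311+G(d,p)//B3LYP-D3(BJ)/def2-SVP in the gas phase. In terms of the shift, set against B3LYP-D3(BJ)/def2-SVP, M06-2X/6-311+G(d,p)//B3LYP-D3(BJ)/def2-SVP raises the barrier, counted from the reactant at its lowest located minimum, by 7.0 kcal/mol, both in electronic energy in the gas phase. Its value for the product side is a reaction energy of 12.7 kcal/mol in electronic energy between the separate, relaxed molecules of the two sides at M06-2X/6-311+G(d,p)//B3LYP-D3(BJ)/def2-SVP in the gas phase.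

B: Two levels remain. What do they say?

A: One of them has a 44.5 kcal/mol barrier in electronic energy above the reactant at its lowest located minimum at ωB97M-V/def2-TZVP//B3LYP-D3(BJ)/def2-SVP in the gas phase. For it, set against B3LYP-D3(BJ)/def2-SVP, ωB97M-V/def2-TZVP//B3LYP-D3(BJ)/def2-SVP raises the barrier, counted from the reactant at its lowest located minimum, by 7.2 kcal/mol, both in electronic energy in the gas phase.

B: And the other one?

A: There we have a 45.6 kcal/mol barrier in electronic energy above the reactant at its lowest located minimum at ωB97X-D/def2-SVP//B3LYP-D3(BJ)/def2-SVP in the gas phase. As for its shift, set against B3LYP-D3(BJ)/def2-SVP, ωB97X-D/def2-SVP//B3LYP-D3(BJ)/def2-SVP raises the barrier, counted from the reactant at its lowest located minimum, by 8.4 kcal/mol, both in electronic energy in the gas phase.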